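`CCC[CH2:6][OH:5].CC(=O)OC[CH:4]=[O:1]`

C6 carries the hydroxyl oxygen O5, the hydrogen H6 and a propyl chain, and O5 carries H5. C4 is an aldehyde carbon, double-bonded to O1, and next to it stands a methylene group whose oxygen belongs to the ester group. The step as drawn is `CCC[CH2:6][OH:5].CC(=O)OC[CH:4]=[O:1]>>CCC[CH:6]=[O:5].CC(=O)OC[CH2:4][OH:1]`. As drawn, from left to right, this step is an uncatalysed transfer of two hydrogens from an alcohol to a carbonyl group. Two bonds break, H6-C6 and O5-H5, and two form, H6-C4 and H5-O1. C6-O5 rises to a double bond, and C4-O1 drops to a single bond.

What height should this climb have? The forecaster reasoned that a transfer with no Lewis acid on the carbonyl would be demanding. It expected H6 to travel as a hydride between two carbons held close by no strong interaction. The forecaster thought C4 would be moderately electrophilic. The ester group should make C4 somewhat more receptive, and the forecaster judged that help small against the reorganisation of so many bonds in one step.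

Which side should lie lower? The forecaster reasoned that hydrogen merely moves from one carbinol to another, so the two sides should lie close. It expected two effects to tip the balance downhill. The ester group should destabilise a neighbouring carbonyl more than a neighbouring hydroxyl. The new hydroxyl on O1 should also gain stabilisation from contact with the ester carbonyl.

The setting, unless another is named: electronic energy, ωB97M-V/def2-TZVP//B3LYP-D3(BJ)/def2-SVP, the gas phase, with a barrier measured from the separated molecules. The calculation finds a barrier that comes to 25.4 kcal/mol above the separated molecules, in electronic energy at ωB97M-V/def2-TZVP//B3LYP-D3(BJ)/def2-SVP in the gas phase. On this height, the blind forecast of 36.0 kcal/mol for the barrier in electronic energy above the separated molecules at ωB97M-V/def2-TZVP//B3LYP-D3(BJ)/def2-SVP in the gas phase lies 10.6 kcal/mol over the calculated value.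

What becomes of that figure once the energy is no longer bare? Zero-point energy is the vibrational energy that a molecule keeps even in its lowest state. With that term the step faces a barrier that comes to 22.8 kcal/mol above the separated molecules, in electronic energy with zero-point energy at ωB97M-V/def2-TZVP//B3LYP-D3(BJ)/def2-SVP in the gas phase. Enthalpy brings a barrier that comes to 22.2 kcal/mol above the separated molecules, in enthalpy at ωB97M-V/def2-TZVP//B3LYP-D3(BJ)/def2-SVP in the gas phase. Free energy comes next, with a barrier that comes to 35.0 kcal/mol above the separated molecules, in free energy (harmonic, 1 atm) at ωB97M-V/def2-TZVP//B3LYP-D3(BJ)/def2-SVP in the gas phase. The treatment of low modes gives a barrier that comes to 36.2 kcal/mol above the separated molecules, in free energy (low modes after Grimme, 1 atm) at ωB97M-V/def2-TZVP//B3LYP-D3(BJ)/def2-SVP in the gas phase. The change of standard state gives a barrier that comes to 33.1 kcal/mol above the separated molecules, in free energy (harmonic, 1 M) at ωB97M-V/def2-TZVP//B3LYP-D3(BJ)/def2-SVP in the gas phase. With the low modes treated as well, there is a barrier that comes to 34.3 kcal/mol above the separated molecules, in free energy (low modes after Grimme, 1 M) at ωB97M-V/def2-TZVP//B3LYP-D3(BJ)/def2-SVP in the gas phase.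

From where is the climb counted? So far the zero was the separated molecules. The complex of the two partners offers a second zero, and from there the step shows a barrier that comes to 32.2 kcal/mol above the complex of the two partners, in electronic energy at ωB97M-V/def2-TZVP//B3LYP-D3(BJ)/def2-SVP in the gas phase. The same zero yields a barrier that comes to 29.7 kcal/mol above the complex of the two partners, in free energy (harmonic, 1 M) at ωB97M-V/def2-TZVP//B3LYP-D3(BJ)/def2-SVP in the gas phase.

Where does the step lead? The step has a reaction energy that comes to -4.4 kcal/mol between the separate, relaxed molecules of the two sides, in electronic energy at ωB97M-V/def2-TZVP//B3LYP-D3(BJ)/def2-SVP in the gas phase. The path has a reaction energy that comes to -4.8 kcal/mol between the minima at the two ends of the path, in electronic energy at ωB97M-V/def2-TZVP//B3LYP-D3(BJ)/def2-SVP in the gas phase. The blind forecast of -4.0 kcal/mol for the reaction energy in electronic energy between the separate, relaxed molecules of the two sides at ωB97M-V/def2-TZVP//B3LYP-D3(BJ)/def2-SVP in the gas phase lies 0.4 kcal/mol over the calculated value and counts as a hit.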